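Start with what the forecaster could see, and what it could not. It had the drawn structures, the list of bonds that change, the level and the medium. It had no number from any calculation. You are in the same position for the next few minutes, so look at the drawing with me.

The reactant is `[H]/N=C(\CCC)C(=O)O`, and with labels it reads `[H]/N=C(\C[CH2:9]C)[C:6](=O)[OH:4]`. An imine carbon sits in the middle. On one side it carries the carboxylic acid group, whose carbon is C6 and whose hydroxyl oxygen is O4. On the other side it carries a propyl chain, and the second carbon of that chain is C9, which bears H9 and a methyl group. What has to happen? C9-C6 forms and O4-H9 forms, while C9-H9 breaks and C6-O4 breaks. The products are the ring compound `[H]/N=C1\C[CH:9](C)[C:6]1=O` and water, `O`. Count the ring in the drawn product: the imine carbon, the methylene carbon, C9 and C6, so it has four members.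

Now the forecast. The forecaster reasoned that C9-H9 is an ordinary aliphatic bond with nothing on C9 to make the hydrogen easy to remove. It thought that the methyl group would give only mild help. The forecaster judged the hydroxyl oxygen of an acid to be a poor acceptor for this hydrogen, and it judged C6-O4 to be a strong bond to give up. It expected the closing of a small ring and the tight cyclic arrangement of the reacting atoms to add to the cost. The imine, in the forecaster's view, could offer little assistance at the reacting site. From all this the forecaster concluded that the barrier should be very high. On the look of the saddle point, the forecaster argued that strong bonds would be spent for a costly ring, so the transition state should come late. It therefore expected C9-C6 to be fairly short there already, and it expected C9-H9 to be clearly stretched.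

Let us turn to the calculation, geometry first. In the optimised saddle point the reacting atoms C9, H9, O4 and C6 form a ring of four atoms, and the path has a single stage. How long is the new carbon-carbon contact? The optimised structure has C9-C6 at 2.12 Å at the transition state, against C9-C6 at 1.54 Å at the product end of the path. The blind forecast of 2.05 Å for C9-C6 at the transition state was 0.07 Å too short, which counts as a hit. And the bond to hydrogen that is given up? It starts with C9-H9 at 1.10 Å at the reactant end of the path and the saddle point shows C9-H9 at 1.49 Å at the transition state. On that length, the forecast of 1.45 Å for C9-H9 was 0.04 Å too short, which counts as a hit. The other two distances complete the ring: the calculation finds O4-H9 at 1.18 Å and C6-O4 at 1.81 Å.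

How far have the four bonds come? A word on conventions: charges are IAO charges and bond orders are Wiberg bond orders in the IAO basis, at B3LYP-D3(BJ)/def2-SVP. For the bond that closes the ring, C9-C6 stands at 36% of its change in bond order at the transition state, and for the bond to hydrogen on carbon, C9-H9 stands at 67% of its change in bond order. Of the two bonds at oxygen, O4-H9 stands at 51% of its change in bond order, and C6-O4 stands at 59% of its change in bond order. Over the whole set, the four forming and breaking bonds have made 53% of their change in bond order on average. Where does that place the saddle point along the path? The blind forecast that the transition state would be late does not hold: the transition state is central.

That leaves the height of the climb. Before any energy you need the convention: what follows is electronic energy at ωB97M-V/def2-TZVP on geometries from B3LYP-D3(BJ)/def2-SVP in the gas phase wherever nothing else is named, with each barrier counted from the minimum at the reactant end of the path. Computed in this way, the step has a barrier in electronic energy above the minimum at the reactant end of the path at ωB97M-V/def2-TZVP//B3LYP-D3(BJ)/def2-SVP in the gas phase that comes to 88.8 kcal/mol. As to the height, the blind forecast of 90.0 kcal/mol for the barrier in electronic energy above the minimum at the reactant end of the path at ωB97M-V/def2-TZVP//B3LYP-D3(BJ)/def2-SVP in the gas phase was 1.2 kcal/mol too high, which counts as a hit.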